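`O[C:7](O)=[CH2:8].O=[C:9](O)[CH3:6]`

Two hydroxyl groups sit on C7 of the alkene `O[C:7](O)=[CH2:8]`, and C8, the other carbon of its double bond, is a methylene end with two hydrogens. The second molecule, `O=[C:9](O)[CH3:6]`, is acetic acid: C9 is its carboxyl carbon, bearing a carbonyl oxygen and a hydroxyl group, and C6 is its methyl carbon, with three hydrogens. The product as drawn is `O=[C:9](O)[CH2:8][C:7](O)(O)[CH3:6]`. A class means here the same pattern of bonds that form, break or change their order, between the same elements; its members are steps of two public data sets, computed anew.

The step joins these two molecules into one by cutting the acid between its methyl carbon and its carboxyl carbon: the C6-C9 bond breaks. Each of the two carbons thus parted ends up on a different carbon of the alkene. The C7-C6 bond forms between the methyl carbon and the carbon that bears the two hydroxyl groups. The C8-C9 bond forms between the methylene end and the carboxyl carbon. The C7-C8 double bond drops to a single bond. The reacting atoms are therefore C6, C7, C8 and C9, and at the saddle point they form a ring of four atoms, taken in the order C6, C7, C8, C9. The carbon-oxygen bonds stand outside this set of changes, and so do the bonds to hydrogen: as drawn, C6 has three hydrogens on both sides of the equation and C8 has two. In the product, C7 bears the two hydroxyl groups, the methyl group of C6 and the methylene carbon C8, while C9 bears C8 in place of C6.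

The geometries come from B3LYP-D3(BJ)/def2-SVP; the barriers, electronic energies in the gas phase, count from the separated molecules. At M06-2X/def2-TZVP this step's barrier is 77.0 kcal/mol, at ωB97M-V/def2-TZVP 76.0 kcal/mol: a move by -1.0 kcal/mol. That move has a median of +0.1 kcal/mol in its class (189 steps computed alike) and runs from -1.0 kcal/mol to +1.5 kcal/mol in eight of ten: this step lies at the lower edge of that span. Between M06-2X/def2-TZVP and ωB97M-V/def2-TZVP the class's median move is small, +0.1 kcal/mol: on a next step of this class computed alike it is the allowance that counts: 1.4 kcal/mol around the barrier at M06-2X/def2-TZVP with the median added, as in eight of ten or more of these steps. For this step too the sum came within the allowance: 77.1 kcal/mol, 1.1 kcal/mol from its barrier at ωB97M-V/def2-TZVP; taken as it is, the barrier at M06-2X/def2-TZVP misses that at ωB97M-V/def2-TZVP by 1.0 kcal/mol; this step is one of the 189 steps counted.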